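`N#Cc1ccc(/[CH:4]=[CH:7]/[CH2:8][B:5](Cl)Cl)cc1>>N#Cc1ccc([C@H:4]([CH:7]=[CH2:8])[B:5](Cl)Cl)cc1`

`N#CC/[CH:4]=[CH:7]/[CH2:8][B:5](Cl)Cl>>N#CC[C@H:4]([CH:7]=[CH2:8])[B:5](Cl)Cl`

As drawn, from left to right, either reaction is a 1,3-borotropic shift of an allylboron compound.

The single change between the two structures is the group on C4: the 4-cyanophenyl member carries a benzene ring there, with a cyano group at the ring position para to C4, and the cyanomethyl member carries a methylene unit that bears a cyano group. Each reactant holds an allyl chain of three carbon atoms, C4, C7 and C8. C4 and C7 are joined by a trans double bond and each bears one hydrogen. The chain-end carbon C8 is bonded to boron atom B5, which carries two chlorine atoms. In both reactions the bond B5-C4 forms and the bond B5-C8 breaks. C8-C7 rises to a double bond and C7-C4 drops to a single bond. The changed group stands directly on C4, an atom that gains a bond, and its cyano group lies further off from the reacting atoms. Each product has C4 as a stereocentre bearing hydrogen, the changed group, B5 and a vinyl group made up of C7 and C8.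

All barriers here are electronic energies in the gas phase; either member's barrier starts from the reactant at its lowest located minimum; at 1.0 kcal/mol or less a gap counts as too close to call; one set of geometries, from B3LYP-D3(BJ)/def2-SVP, serves both levels.

For the 4-cyanophenyl member the barrier at B3LYP/def2-SVP is 28.8 kcal/mol, for the cyanomethyl member it is 27.1 kcal/mol, a gap of 1.7 kcal/mol with the cyanomethyl member as the lower.

The 4-cyanophenyl member's barrier stands at 26.3 kcal/mol and the cyanomethyl member's at 24.7 kcal/mol at B3LYP-D3(BJ)/def2-SVP, a gap of 1.6 kcal/mol with the cyanomethyl member as the lower.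

Between B3LYP/def2-SVP and B3LYP-D3(BJ)/def2-SVP the two barriers move by -2.5 kcal/mol (the 4-cyanophenyl member) and -2.4 kcal/mol (the cyanomethyl member): the gap (the cyanomethyl member's barrier less the 4-cyanophenyl member's) goes from -1.7 kcal/mol to -1.6 kcal/mol and so moves by 0.1 kcal/mol.

With 130 pairs of 95 reactions of this class counted, a single barrier moves by a median of 2.5 kcal/mol, the gap of a pair by a median of 0.6 kcal/mol, signs left aside; eight of ten gaps stay within 1.1 kcal/mol; of the 90 pairs whose gap is called at B3LYP/def2-SVP, the order at B3LYP-D3(BJ)/def2-SVP is the same in 83, the reverse in none and too close to call in 7; the count takes in this pair too.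

Should a further pair of this class come up, carry the gap over from B3LYP/def2-SVP to B3LYP-D3(BJ)/def2-SVP unchanged and allow 1.1 kcal/mol, which covers eight cases of ten; the barriers themselves move at least twice as far: 2.5 kcal/mol in the median against 0.6 kcal/mol; these numbers leave aside how near either level comes to the truth.

The gap of this pair moves by 0.1 kcal/mol, which lies within the 1.1 kcal/mol that covers eight cases of ten; the order of the two holds, with the cyanomethyl member the lower at B3LYP/def2-SVP as at B3LYP-D3(BJ)/def2-SVP.

How often such an estimate holds was counted on some computed cases of the class; for further cases it may hold less often.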